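The question is which bonds change when an imine and an enol combine, and how far and which way the barrier of that step is corrected between two kinds of energy. As drawn in `[H]/[N:7]=[CH:3]/C.C[C:4](C)=[CH:5]O>>C[C:4]1(C)[CH:5](O)[NH:7][CH:3]1C`, the imine carries a methyl group and a hydrogen on C3 and one hydrogen on N7, while the enol carries two methyl groups on C4 and a hydroxyl group and a hydrogen on C5. A carbon-carbon bond forms, a carbon-nitrogen bond forms, a carbon-carbon double bond becomes a single bond and a carbon-nitrogen double bond becomes a single bond: this step and the other members of its class, steps that start from two molecules, taken from a public data set and computed anew, share this pattern of bonds. For the class it counts which bonds change and which of them share an atom, nothing else in the molecules; no member has more than 10 non-hydrogen atoms. The imine is a two-carbon molecule whose double bond is C3-N7. The enol is a four-carbon molecule whose double bond is C4-C5. C4, the end of that double bond with the two methyl groups, bonds to the imine carbon C3, and C4-C3 forms. C5, the end with the hydroxyl group, bonds to the imine nitrogen N7, and C5-N7 forms. C4-C5 drops to a single bond, and C3-N7 drops to a single bond. The product is the azetidine `C[CH:3]1[NH:7][CH:5](O)[C:4]1(C)C`: its new ring holds C3, C4, C5 and N7, C5 now bears N7 beside the hydroxyl group, and C4 now bears four carbon neighbours. Measured from the separated molecules, the two barriers share one level, B3LYP-D3(BJ)/def2-SVP, which also gave geometries and harmonic frequencies; each gas counts as ideal, 1 atm, 298.15 K; in this class two molecules meet at the saddle point. From electronic to Gibbs free energy a barrier adds three changes: zero-point energy, thermal enthalpy, and entropy times minus the temperature. This step's barrier goes from 61.4 kcal/mol in electronic energy to 74.3 kcal/mol in free energy: by +12.9 kcal/mol. Two molecules become one unit at the saddle point, so free motion turns into vibration: the entropy term alone comes to +13.3 kcal/mol. 82 steps counted for the class: a median correction of +13.4 kcal/mol, four in five between +12.1 kcal/mol and +14.4 kcal/mol; this step's correction lies inside that range. On a further step of the class add 13.4 kcal/mol to the electronic barrier and keep a margin of 1.3 kcal/mol: that held in at least four of five counted steps. For this step the sum is 74.8 kcal/mol, the computed barrier 74.3 kcal/mol: a gap of 0.5 kcal/mol, inside the margin.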